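`C/[N:1]=[N+:7](\C)[N-:8]C.Cl[C:5]#[CH:3]>>C[N:1]1[N:7](C)[N:8](C)[C:5](Cl)=[CH:3]1`

`C/[N:1]=[N+:7](\C)[N-:8]C(=O)C(F)(F)F.Cl[C:5]#[CH:3]>>C[N:1]1[N:7](C)[N:8](C(=O)C(F)(F)F)[C:5](Cl)=[CH:3]1`

The two reactions shown share their class: either one, taken from left to right as drawn, is a 1,3-dipolar cycloaddition of an azimine to an alkyne.

The single change between the two structures is the group on N8: a methyl group in the methyl member, and in the trifluoroacetyl member a trifluoroacetyl group, bound through its carbonyl carbon. The left-hand side of each reaction holds two separate molecules. One is the azimine, an open chain of three nitrogens in which N1 carries a methyl group and is double-bonded to N7, N7 carries a methyl group and a positive formal charge, and N8 carries a negative formal charge. The other is the alkyne, with a triple bond between C3, which bears hydrogen, and C5, which bears chlorine. The right-hand side of each reaction is one molecule with a five-membered ring of N1, N7, N8, C5 and C3, and it has no formal charges. Two bonds are new there: N1-C3 and N8-C5. N1-N7 drops to a single bond, C3-C5 is a double bond, and no link between two atoms is gone. The changed group therefore stands on an atom whose bonds change: on the left-hand side on the negatively charged end of the chain, on the right-hand side on the ring nitrogen joined to C5.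

A reaction energy is, for both members, the difference between the separate, relaxed molecules of the two sides, left-hand side subtracted from right-hand side; the four numbers rest on the structures optimised at B3LYP-D3(BJ)/def2-SVP; a difference of 1.0 kcal/mol or less is too close to call; above that, the lower reaction energy is the more negative or less positive one; the reaction energies compared are electronic ones, for the gas phase.

The methyl member has a reaction energy of -52.5 kcal/mol at B3LYP/def2-SVP, the trifluoroacetyl member one of -57.7 kcal/mol, so that the trifluoroacetyl member lies 5.2 kcal/mol lower.

At B3LYP-D3(BJ)/def2-SVP the reaction energy of the methyl member is -59.3 kcal/mol and that of the trifluoroacetyl member -65.7 kcal/mol; the trifluoroacetyl member's reaction energy is the lower of the two, by 6.4 kcal/mol.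

Run the trifluoroacetyl member's reaction forwards and the methyl member's backwards, on paper: the energy of that exchange is the trifluoroacetyl member's reaction energy less the methyl member's.

Putting B3LYP-D3(BJ)/def2-SVP in place of B3LYP/def2-SVP shifts the methyl member's reaction energy by -6.8 kcal/mol and the trifluoroacetyl member's by -8.0 kcal/mol; the difference between the two changes by 1.2 kcal/mol, from -5.2 kcal/mol to -6.4 kcal/mol.

For this class the count runs over 590 pairs, which draw on 390 reactions: a reaction energy shifts by 8.0 kcal/mol in the median, a difference by 0.5 kcal/mol (sizes only); eight in ten differences change by 0.9 kcal/mol at most; a lower member can be named at B3LYP/def2-SVP in 477 pairs: at B3LYP-D3(BJ)/def2-SVP the same member is lower in 439, the other in none, and the call is too close in 38; this pair was itself counted for the class.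

If a further pair from the class is to be judged, take the difference as it stands at B3LYP/def2-SVP and use that value at B3LYP-D3(BJ)/def2-SVP: eight pairs out of ten stay within 0.9 kcal/mol; the lower member stays the lower in 439 of 477 pairs that can be ranked; one reaction energy alone shifts by 8.0 kcal/mol in the median, at least double the 0.5 kcal/mol of a difference; what is measured is the change of level, not the error of either level.

For this pair the rule is off by 1.2 kcal/mol, a miss outside the 0.9 kcal/mol that covers eight pairs in ten; and the trifluoroacetyl member keeps the lower reaction energy from B3LYP/def2-SVP to B3LYP-D3(BJ)/def2-SVP.

How often such an estimate holds was counted on some computed cases of the class; for further cases it may hold less often.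

With the geometries unchanged, a better level, ωB97M-V/def2-TZVP, gives reaction energies of -59.2 kcal/mol for the methyl member and -63.2 kcal/mol for the trifluoroacetyl member.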